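Which bonds change in the step drawn here, and what stands at its reacting atoms? In the reactant `Fc1cc(F)cc([C:3]#[N+:2][CH-:1][C:10]2=[C:9]([CH3:5])CCC2)c1`, the nitrile carbon C3 bears a phenyl ring with two fluorine atoms, both meta to C3, and its neighbour N2 carries the positive formal charge. C1, with one hydrogen, carries the negative formal charge and is bonded to C10. C10 and C9 are the doubly bonded pair of a five-membered carbon ring whose other three members are methylene carbons, and C9 bears the methyl carbon C5, to which H5 is bonded. The product is `Fc1cc(F)cc(/[CH:3]=[N:2]/[CH:1]=[C:10]2/CCC[C:9]2=[CH2:5])c1`. The step drawn here, read from left to right, is a [1,6] shift of hydrogen from a methyl group, cis to the dipole on the far carbon of the vinyl group, to the nitrile carbon of a C-vinyl nitrile ylide, giving a 2-azatriene.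

The H5-C5 bond breaks and the H5-C3 bond forms: H5 passes from C5 to C3, which in the product is bonded to the former H5, the aryl ring and N2. C5 has two hydrogens left and is a methylene end. C5-C9 rises to a double bond. C10-C1 rises to a double bond. C9-C10 drops to a single bond, which leaves C9 and C10 each with a double bond to a carbon outside the ring. The triple bond between the nitrile carbon and its nitrogen is drawn as a double bond in the product, and no atom of the product carries a formal charge.

All barriers rest on electronic energies from B3LYP-D3(BJ)/def2-SVP; barriers are heights above the reactant at its lowest located minimum; nothing was optimised in a solvent model: the gas-phase geometries are kept, and the energy in such a model is computed on them as they are. For this step the calculation gives a barrier of 14.1 kcal/mol in the gas phase and of 14.7 kcal/mol in a conductor-like polarizable continuum model of toluene: a change of +0.6 kcal/mol. Looking at all 166 counted steps of this class, the shifts centre on a median of +0.6 kcal/mol, with eight of ten inside +0.4 kcal/mol to +0.8 kcal/mol; this step is one of the counted; it lies within that span. If a further step of this class is in question, add 0.6 kcal/mol to its barrier in the gas phase to estimate the one in the conductor-like model of toluene; that estimate has a margin of 0.2 kcal/mol (so far does the span reach from its median); the margin is as wide as the shift scatters in the class and says nothing of a model's accuracy. For the step at hand, 14.1 kcal/mol plus 0.6 kcal/mol gives 14.7 kcal/mol, the very value computed in the conductor-like model of toluene, to the tenth; without the 0.6 kcal/mol of the rule the gap is 0.6 kcal/mol.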